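Question: how high is the barrier of the step below at each of three levels of theory, and how far do the values lie apart?

In `[CH2-:9][N+:2]#[C:5]C` a methyl group sits on C5, N2 carries the formal positive charge, and the methylene end C9 carries the formal negative charge. In `[CH:3]#[C:7]c1cccs1` a thiophene ring sits on C7 of the triple bond, and C3 is the terminal carbon with its hydrogen. The step as drawn is `C[C:5]#[N+:2][CH2-:9].c1csc([C:7]#[CH:3])c1>>C[C:5]1=[N:2][CH2:9][CH:3]=[C:7]1c1cccs1`. The step drawn here, read from left to right, is a 1,3-dipolar cycloaddition of a nitrile ylide to an alkyne. Two bonds form, C5-C7 and C9-C3, and they close a five-membered ring of C5, N2, C9, C3 and C7. C7-C3 and N2-C5 are each a triple bond on the left and a double bond on the right, and in the ring the methyl group and the thiophene ring stand on neighbouring carbons.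

The saddle point of this step and the minima on both sides were optimised at B3LYP-D3(BJ)/def2-SVP, and the other two levels are single points on those structures. How high is the barrier at each level? What reaction energy comes with it? How far does each single point lie from the level of the optimisation?

Here the level is B3LYP-D3(BJ)/def2-SVP in the gas phase, energies are told in electronic energy and a barrier is measured from the separated molecules, save where something else is named. The optimisation's own level yields a 4.1 kcal/mol barrier in electronic energy above the separated molecules at B3LYP-D3(BJ)/def2-SVP in the gas phase. A single point that changes the basis set alone yields a 3.2 kcal/mol barrier in electronic energy above the separated molecules at B3LYP-D3(BJ)/6-31G(d)//B3LYP-D3(BJ)/def2-SVP in the gas phase. The single point with another functional and another basis set arrives at a 7.3 kcal/mol barrier in electronic energy above the separated molecules at ωB97M-V/def2-TZVP//B3LYP-D3(BJ)/def2-SVP in the gas phase.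

Now the reaction energies, with the five-membered ring closed on the right. The optimisation's own level gives a -93.2 kcal/mol reaction energy in electronic energy between the separate, relaxed molecules of the two sides at B3LYP-D3(BJ)/def2-SVP in the gas phase. The single point that changes the basis set alone gives a -97.2 kcal/mol reaction energy in electronic energy between the separate, relaxed molecules of the two sides at B3LYP-D3(BJ)/6-31G(d)//B3LYP-D3(BJ)/def2-SVP in the gas phase. The single point with another functional and another basis set comes to a -96.9 kcal/mol reaction energy in electronic energy between the separate, relaxed molecules of the two sides at ωB97M-V/def2-TZVP//B3LYP-D3(BJ)/def2-SVP in the gas phase.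

That leaves the distance of each barrier from the value at the optimisation's own level. With B3LYP-D3(BJ)/def2-SVP as the reference, B3LYP-D3(BJ)/6-31G(d)//B3LYP-D3(BJ)/def2-SVP moves the barrier, counted from the separated molecules, by no more than 0.9 kcal/mol, in electronic energy in the gas phase: the two values count as about the same. For the remaining single point, with B3LYP-D3(BJ)/def2-SVP as the reference, ωB97M-V/def2-TZVP//B3LYP-D3(BJ)/def2-SVP gives a barrier, counted from the separated molecules, that is 3.2 kcal/mol higher, in electronic energy in the gas phase.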